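What could a forecaster see here? It saw the structures, the level, the medium and which bonds change, and it saw nothing of the calculation. The reaction as drawn is `CC(C)/[CH:4]=[S+:2]/[O-:3].C/[CH:7]=[CH:6]\C(F)(F)F>>CC(C)[C@H:4]1[S:2][O:3][C@@H:7](C)[C@H:6]1C(F)(F)F`. The step drawn here, read from left to right, is a 1,3-dipolar cycloaddition of a sulfine (a thiocarbonyl oxide) to an alkene. Partner A is `CC(C)/[CH:4]=[S+:2]/[O-:3]`, which bears S2, O3 and C4, and partner B is `C/[CH:7]=[CH:6]\C(F)(F)F`, which bears C6 and C7. In the drawing, S2 stands between C4 and O3. C4 carries the isopropyl group, C6 the trifluoromethyl group and C7 the methyl group. C4-C6 and O3-C7 form, and a ring of five atoms closes.

The forecaster reasoned that C4 should be the more nucleophilic end of the sulfine and that C6 should be the more electrophilic alkene carbon, but both premises are probably mistaken: a sulfine is usually nucleophilic at oxygen, and a trifluoromethyl group tends to make the far carbon, here C7, the more electrophilic one. On the forecaster's premises, the pairing of C4 with C6 should let the carbon-carbon bond lead, with C4-C6 noticeably shorter than O3-C7 at the transition state. The oxygen end was expected to lag. The isopropyl group and the two groups on the cis alkene were expected to raise the barrier somewhat. The forecaster reasoned that the trifluoromethyl group would lower the accepting orbital of the alkene and that the sulfine would be a reasonably reactive dipole. The forecaster concluded that a balance of these effects would give its figure for the barrier. The forecaster reasoned that the reaction would be fairly exothermic and that both alkene carbons would have to pyramidalize while the dipole bends. The forecaster concluded that the transition state would be central.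

What has to be known first is whether there is a saddle point to speak of. The calculation locates one with a single imaginary frequency of 415i cm-1. How many stages does the path have? Along the path the bonds change in one stage.

Now the geometry, bond by bond. How long is the carbon-carbon contact at the saddle point? The optimised structure has a C4-C6 distance of 2.30 Å at the transition state. The forecast of 2.20 Å for C4-C6 was 0.10 Å too short, which counts as a hit. And the carbon-oxygen contact? The same structure has an O3-C7 distance of 2.05 Å. The forecast of 2.35 Å for O3-C7 was 0.30 Å too long. The guess that C4-C6 would be noticeably shorter than O3-C7 does not hold: C4-C6 is the longer contact. For scale, the path ends with a C4-C6 distance of 1.56 Å at the product end of the path and an O3-C7 distance of 1.44 Å.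

Distances alone leave open how far each bond has come, and that question needs a measure. The charges are IAO charges and the bond orders are of Wiberg's kind, in the IAO basis, at B3LYP-D3(BJ)/def2-SVP. The saddle point carries a C4-C6 bond order of 0.36 at the transition state and an O3-C7 bond order of 0.36. C4-C6 stands at 36% of its change in bond order, and O3-C7 stands at 38% of its change in bond order. O3-C7 and C4-C6 are about equally far along at the transition state. On average the two forming bonds stand at 37% of their change in bond order at the transition state. The blind forecast that the transition state would be central does not hold: the transition state is early.

What do the frontier orbitals of the two partners offer? The gap from the HOMO of partner A to the LUMO of partner B at B3LYP-D3(BJ)/def2-SVP, 6.0 eV, and the gap from the HOMO of partner B to the LUMO of partner A at B3LYP-D3(BJ)/def2-SVP, 5.9 eV, are about the same.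

Energies come next. Energies are given in electronic energy at ωB97X-D/def2-TZVP//B3LYP-D3(BJ)/def2-SVP in the gas phase, unless something else is named, and a barrier is counted from the separated molecules. How much energy separates the two sides of the drawn reaction? The calculation arrives at a reaction energy in electronic energy between the separate, relaxed molecules of the two sides at ωB97X-D/def2-TZVP//B3LYP-D3(BJ)/def2-SVP in the gas phase that comes to -30.4 kcal/mol.

What does it cost to bring the partners into their saddle-point shapes? The electronic distortion energy of partner B at B3LYP-D3(BJ)/def2-SVP in the gas phase, 10.2 kcal/mol, is smaller than that of partner A, 13.6 kcal/mol. Against that cost stands an electronic interaction energy of -19.2 kcal/mol between the two distorted partners at the transition state at B3LYP-D3(BJ)/def2-SVP in the gas phase.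

How high, then, is the pass? With the functional and basis of the geometry, the calculation offers a 4.7 kcal/mol barrier in electronic energy above the separated molecules at B3LYP-D3(BJ)/def2-SVP in the gas phase. The height under the convention stated above is a 21.6 kcal/mol barrier in electronic energy above the separated molecules at ωB97X-D/def2-TZVP//B3LYP-D3(BJ)/def2-SVP in the gas phase. The blind forecast of 18.0 kcal/mol for the barrier in electronic energy above the separated molecules at ωB97X-D/def2-TZVP//B3LYP-D3(BJ)/def2-SVP in the gas phase was 3.6 kcal/mol too low.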